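`C[CH:8]=[N+:3]=[N-:6].CO[C:5]#[C:9]C>>CO[C:5]1=[C:9](C)[N:6]=[N:3][C@H:8]1C`

`C[CH:8]=[N+:3]=[N-:6].C[C:9]#[C:5]C(F)(F)F>>C[C@@H:8]1[N:3]=[N:6][C:9](C)=[C:5]1C(F)(F)F`

The two reactions drawn here belong to one class: read from left to right, each is a 1,3-dipolar cycloaddition of a diazo compound to an alkyne.

Same in both: the diazo partner is diazoethane, `C[CH:8]=[N+:3]=[N-:6]`. Its C8 carries a methyl group and one hydrogen, the middle atom N3 has the formal plus charge, and the end atom N6 has the formal minus charge. The alkyne carbon C9 carries a methyl group in both as well. Two bonds form, C8-C5 and N6-C9, and no bond is drawn as breaking. C8-N3 drops to a single bond, and C5-C9 goes from triple to double.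

The one thing changed is the group on C5. In the methoxy member, the oxygen of a methoxy group is bonded directly to C5. In the trifluoromethyl member, a carbon with three fluorines is bonded directly to C5. Either way, the group sits right on an atom that takes on a new bond.

Products: `CO[C:5]1=[C:9](C)[N:6]=[N:3][C@H:8]1C` for the methoxy member and `C[C:9]1=[C:5](C(F)(F)F)[C@H:8](C)[N:3]=[N:6]1` for the trifluoromethyl member. Each is a neutral ring of five atoms, C8, N3, N6, C9 and C5, with the two nitrogens joined by a double bond. C8 is the saturated ring atom, drawn as a stereocentre with its methyl group and hydrogen.

No lower barrier is named where the two lie within 1.0 kcal/mol; the numbers compared are electronic energies at B3LYP-D3(BJ)/def2-SVP; the zero of both barriers is the separated molecules; no structure is optimised anew in the solvent model: the geometries are the gas-phase ones.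

The barriers in the gas phase are 10.7 kcal/mol for the methoxy member and 6.1 kcal/mol for the trifluoromethyl member: the trifluoromethyl member has the lower one, by 4.6 kcal/mol.

In a conductor-like polarizable continuum model of toluene, the methoxy member has a barrier of 11.8 kcal/mol and the trifluoromethyl member one of 7.0 kcal/mol; between the two lies a gap of 4.8 kcal/mol, the trifluoromethyl member being the lower.

From the gas phase to the conductor-like model of toluene the methoxy member's barrier moves by +1.1 kcal/mol and the trifluoromethyl member's by +0.9 kcal/mol; the gap between the two, counted as the trifluoromethyl member's barrier less the methoxy member's, changes from -4.6 kcal/mol to -4.8 kcal/mol, by 0.2 kcal/mol.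

With 326 pairs of 312 reactions of this class counted, 0.9 kcal/mol is the median size of a barrier's move and 0.3 kcal/mol that of a gap's; eight of ten gaps move by 0.7 kcal/mol or less; 225 of the pairs have a gap that is called in the gas phase: in the conductor-like model of toluene the order is kept in 211 of these, turned round in none and too close to call in 14; this pair is among those counted.

As for a further pair of this class, carry the gap over from the gas phase to the conductor-like model of toluene unchanged and allow 0.7 kcal/mol, which covers eight cases of ten; a single barrier is another matter: its median move, 0.9 kcal/mol, is at least twice the gap's, 0.3 kcal/mol; how true the continuum model is lies outside these numbers.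

This pair's own move of the gap, 0.2 kcal/mol, lies within the 0.7 kcal/mol of eight in ten; the order of the two holds, with the trifluoromethyl member the lower in the gas phase as in the conductor-like model of toluene.

How often such an estimate holds was counted on some computed cases of the class; for further cases it may hold less often.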